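The bonds that change in `Clc1ccc([C:4]([CH2:2][CH2:6][CH:1]=[CH2:8])=[CH2:3])cc1>>Clc1ccc([C:4](=[CH2:2])[CH2:3][CH2:8][CH:1]=[CH2:6])cc1` lie in a ring of six reacting atoms, C3, C4, C2, C6, C1 and C8, and in the optimised saddle point this ring has the chair shape. Read from the drawn structures, the step is simple to state. C8-C3 forms between the two methylene ends, and C6-C2, the single bond in the middle of the chain, breaks. C1-C6 rises to a double bond and C2-C4 rises to a double bond, while C8-C1 drops to a single bond and C4-C3 drops to a single bond. The chlorophenyl group stays on C4 throughout. Written without labels, reactant and product are the same molecule, `C=CCCC(=C)c1ccc(Cl)cc1`; only the labels tell which carbon has moved where.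

What remains open is a question of bookkeeping as much as of chemistry. How high is the barrier of this one saddle point, from which minimum is it counted, and how does the figure depend on the level at which the same geometries are evaluated, or on a continuum placed around them?

A convention comes ahead of any figure: what follows is electronic energy at ωB97M-V/def2-TZVP on geometries from B3LYP-D3(BJ)/def2-SVP in the gas phase wherever nothing else is named, with each barrier counted from the reactant at its lowest located minimum. On these terms the calculation gives a barrier in electronic energy above the reactant at its lowest located minimum at ωB97M-V/def2-TZVP//B3LYP-D3(BJ)/def2-SVP in the gas phase that comes to 36.5 kcal/mol.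

The starting point of the count is the next matter. Following the path back from the saddle point to its reactant end leads to a barrier in electronic energy above the minimum at the reactant end of the path at ωB97M-V/def2-TZVP//B3LYP-D3(BJ)/def2-SVP in the gas phase that comes to 36.5 kcal/mol.

Next the level is varied on fixed geometries. Set side by side, the barrier in electronic energy above the reactant at its lowest located minimum in the gas phase, always with the saddle point and the minima on both sides as optimised at B3LYP-D3(BJ)/def2-SVP, comes to 29.9 kcal/mol at B3LYP-D3(BJ)/def2-SVP, 31.5 kcal/mol at B3LYP-D3(BJ)/def2-TZVP, 33.9 kcal/mol at ωB97X-D/def2-SVP and 36.5 kcal/mol at ωB97M-V/def2-TZVP. Against the level of the geometry itself, two shifts are quoted separately. With the basis set changed, in electronic energy in the gas phase, the change from B3LYP-D3(BJ)/def2-SVP to B3LYP-D3(BJ)/def2-TZVP//B3LYP-D3(BJ)/def2-SVP raises the barrier, counted from the reactant at its lowest located minimum, by 1.5 kcal/mol. With the functional changed, in electronic energy in the gas phase, the change from B3LYP-D3(BJ)/def2-SVP to ωB97X-D/def2-SVP//B3LYP-D3(BJ)/def2-SVP raises the barrier, counted from the reactant at its lowest located minimum, by 4.0 kcal/mol.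

The medium comes at the end, in four continuum descriptions of two solvents. For toluene, going from the gas phase to a conductor-like polarizable continuum model of toluene at B3LYP-D3(BJ)/def2-SVP, in electronic energy, moves the barrier, counted from the reactant at its lowest located minimum, by 0.1 kcal/mol, which counts as about the same, whereas going from the gas phase to the SMD (solvation model based on density) continuum model of toluene at B3LYP-D3(BJ)/def2-SVP, in electronic energy, lowers the barrier, counted from the reactant at its lowest located minimum, by 1.3 kcal/mol. For acetonitrile, going from the gas phase to a conductor-like polarizable continuum model of acetonitrile at B3LYP-D3(BJ)/def2-SVP, in electronic energy, moves the barrier, counted from the reactant at its lowest located minimum, by 0.3 kcal/mol, which counts as about the same, and going from the gas phase to the SMD (solvation model based on density) continuum model of acetonitrile at B3LYP-D3(BJ)/def2-SVP, in electronic energy, lowers the barrier, counted from the reactant at its lowest located minimum, by 1.5 kcal/mol.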